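`N#Cc1cccc([CH2:7][OH:6])c1.CC(C)[CH:5]=[O:8]>>N#Cc1cccc([CH:7]=[O:6])c1.CC(C)[CH2:5][OH:8]`

`Brc1ccc([CH2:7][OH:6])cc1.CC(C)[CH:5]=[O:8]>>Brc1ccc([CH:7]=[O:6])cc1.CC(C)[CH2:5][OH:8]`

One class holds both reactions shown: taken from left to right as drawn, either one is an uncatalysed transfer of two hydrogens from an alcohol to a carbonyl group.

One group differs between the two drawings: C7 carries a 3-cyanophenyl group in the 3-cyanophenyl member and a 4-bromophenyl group in the 4-bromophenyl member. On the left-hand side of each reaction stand two molecules. One is the alcohol, where C7 holds O6 and H7, and O6 holds H6. The other is an aldehyde, with an isopropyl group on C5 and O8 double-bonded to C5. The right-hand side also has two molecules, with the roles swapped: C7 and O6 now belong to the aldehyde, and C5 and O8 to the alcohol. The bond changes are the same in both reactions. The right-hand side has H7-C5 and H6-O8, which the left-hand side lacks, and H7-C7 and O6-H6 are gone. C7-O6 is drawn single on the left and double on the right, while C5-O8 is drawn double on the left and single on the right. On both sides, the changed group is bonded directly to C7, an atom whose bonds change. Within that group, the cyano group stands meta and the bromine para to the ring carbon bonded to C7, so neither is on or next to an atom whose bonds change.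

What is compared throughout is the reaction energy at B3LYP-D3(BJ)/def2-SVP in the gas phase; the same structures, optimised at B3LYP-D3(BJ)/def2-SVP, are used for both kinds of energy, and the harmonic frequencies come from that level; for both members the reaction energy is taken between the separate, relaxed molecules of the two sides, right-hand side less left-hand side; lower means more negative or less positive, and a lower member is named only where the two differ by more than 1.0 kcal/mol; in the free energies the temperature is 298.15 K and each molecule is an ideal gas at 1 atm.

For the reaction energy in electronic energy the calculation returns -2.2 kcal/mol for the 3-cyanophenyl member and -3.5 kcal/mol for the 4-bromophenyl member; the difference comes to 1.3 kcal/mol, and the lower value belongs to the 4-bromophenyl member.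

In free energy the reaction energy of the 3-cyanophenyl member is -1.3 kcal/mol and that of the 4-bromophenyl member -2.5 kcal/mol: a difference of 1.2 kcal/mol, and the 4-bromophenyl member lies lower.

Subtracting the 3-cyanophenyl member's reaction energy from the 4-bromophenyl member's gives the energy of a formal exchange: the 4-bromophenyl member's reaction forwards, the 3-cyanophenyl member's backwards.

The 3-cyanophenyl member's reaction energy shifts by +0.9 kcal/mol between electronic energy and free energy; the 4-bromophenyl member's shifts by +1.0 kcal/mol; with its sign, the difference is -1.3 kcal/mol before and -1.2 kcal/mol after the change, 0.1 kcal/mol apart.

In this class, where 242 pairs of 215 reactions are counted, by size, reaction energies shift by 0.9 kcal/mol in the median and differences change by 0.4 kcal/mol; eight in ten differences change by no more than 0.9 kcal/mol; of 153 pairs with a lower member in electronic energy, that member is still the lower in free energy in 142, the other one in none, and the call is too close in 11; that count includes this pair.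

For one more pair from the class, take the difference as it stands in electronic energy and use that value in free energy: eight pairs out of ten stay within 0.9 kcal/mol; in 142 of the 153 ranked pairs the lower member stays the same; single reaction energies are shifted at least twice as much, 0.9 kcal/mol against 0.4 kcal/mol in the median; the accuracy of the harmonic treatment is not what these counts test.

In this pair the difference changes by 0.1 kcal/mol, within the rule's 0.9 kcal/mol; in electronic energy as in free energy, the lower reaction energy belongs to the 4-bromophenyl member.

How often such an estimate holds was counted on some computed cases of the class; for further cases it may hold less often.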